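Which bonds change when the molecule on the left of `C[B:6](C)[CH2:8][C:7](c1cccc(Cl)c1)=[O:4]>>C[B:6](C)[O:4][C:7](c1cccc(Cl)c1)=[CH2:8]` becomes the molecule on the right?

B6-O4 has to be made and B6-C8 has to be broken. The step drawn here, read from left to right, is a 1,3-shift of boron from carbon to oxygen in an alpha-boryl ketone.

Start with the molecule on the left, the ketone. Boron B6 bears three carbon substituents: two methyl groups and the methylene carbon C8. C8 carries two hydrogens and links B6 to the carbonyl carbon C7. C7 is double-bonded to O4, and its third substituent is an aryl group. That aryl group is a benzene ring with one chlorine atom on it, and the chlorine stands meta to the ring carbon attached to C7. O4 is the carbonyl oxygen, bonded to C7 alone, and as drawn it has no bond to boron. The four reacting atoms are B6, C8, C7 and O4, and they form a chain that runs from boron through the methylene carbon and the carbonyl carbon to the oxygen.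

On the right, B6-O4 is the new bond, and it joins the two ends of that chain. B6-C8 is lost, C8-C7 rises to a double bond and C7-O4 drops to a single bond. Boron now bears its two methyl groups and O4, C8 is a methylene end with its two hydrogens, and C7 bears O4, C8 and the aryl group. Both sides hold the same atoms, with one molecule on each side. The methyl groups, the hydrogens and the chlorine-bearing ring stay where they are as drawn.

Both barriers count from the reactant at its lowest located minimum, at B3LYP-D3(BJ)/def2-SVP in the gas phase, with geometries and harmonic frequencies of that level; in this class one molecule passes through the saddle point. Added here is the change in zero-point energy, the energy that a molecule's vibrations keep even at absolute zero. 9.7 kcal/mol in electronic energy, 9.7 kcal/mol with zero-point energy: a correction of 0.0 kcal/mol. Four in five of 59 counted reactions of the class show a correction from -2.0 kcal/mol to -0.1 kcal/mol, median -0.8 kcal/mol. A margin of 1.2 kcal/mol around the electronic barrier less 0.8 kcal/mol took in at least four in five of these reactions: keep it for a further reaction. Here: 8.9 kcal/mol with the median correction, 9.7 kcal/mol by the calculation: 0.8 kcal/mol apart, inside the margin.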